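Question: which bonds change when `C=COCN(O)C=C` gives up formaldehyde, what does the saddle point look like, and how high is the barrier?

The labelled reaction is `C=C[N:8](O)[CH2:5][O:3][CH:9]=C>>[O:3]=[CH2:5].C=C[N:8](O)[CH:9]=C`. As drawn, the nitrogen N8 carries three groups: a hydroxyl group, a vinyl group and the methylene carbon C5. C5 is bonded on its other side to the oxygen O3, and O3 holds a second vinyl group through C9. The products are `[CH2:5]=[O:3]` and `C=C[N:8](O)[CH:9]=C`. Setting the two sides next to each other, C5-N8 breaks, C9-O3 breaks and N8-C9 forms, while C5-O3 rises to a double bond. The four reacting atoms N8, C5, O3 and C9 close a ring of four at the transition state, and the vinyl carbon changes its partner from oxygen to nitrogen.

What would one expect from the structures alone? The forecaster reasoned that a four-membered arrangement is geometrically awkward and should be costly even with a lone pair on nitrogen at hand. The forecaster thought that the hydroxyl group would make the nitrogen a weaker nucleophile, yet it reasoned that the lone pair could still reach C9. The forecaster argued that the oxygen should take up the electron density released when the bond between methylene carbon and nitrogen stretches, so that this carbon would acquire cationic character supported by oxygen; this mistakes the oxygen's role, since in such a cleavage the nitrogen takes the electrons and the oxygen donates a lone pair. The forecaster concluded that the methylene-nitrogen bond should be the more stretched of the two breaking bonds at the saddle point, and that the vinyl-oxygen bond would be held closer to its reactant state. The forecaster judged that the vinyl group on C9 would do nothing to alter this ranking.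

Now the geometry of the saddle point. The calculation gives N8-C9 at 1.71 Å and C9-O3 at 1.80 Å and C5-N8 at 1.52 Å at the transition state. For the vinyl-oxygen bond, the forecast of 1.85 Å for C9-O3 came out 0.05 Å too long, which counts as a hit. For the methylene-nitrogen bond, the forecast of 2.10 Å for C5-N8 came out 0.58 Å too long.

How far has each bond come? A word on the measures used: bond orders are Wiberg bond orders in the IAO basis and charges are IAO charges, at B3LYP-D3(BJ)/def2-SVP on the data set's geometries. On the new bond and the vinyl-oxygen bond, N8-C9 has made 57% of its change in bond order at the transition state, and C9-O3 has made 53% of its change in bond order. On the third bond, C5-N8 has made 15% of its change in bond order. The two breaking bonds can be set side by side directly: the bond order of C9-O3 at the transition state, 0.49, is smaller than that of C5-N8, 0.86. On which of them is further along: the blind forecast that C5-N8 would be further along than C9-O3 at the transition state does not hold: C9-O3 is further along than C5-N8 at the transition state. The bond that becomes the carbonyl shows a C5-O3 bond order of 1.09 at the transition state. Where does the charge sit in the ring? The calculation gives -0.55 e on O3 and 0.08 e on C5. As for the unevenness of the bond changes, the calculation gives a synchronicity of 0.68 at the transition state. Averaged over the bonds, the three forming and breaking bonds have made 42% of their change in bond order on average at the transition state, and the transition state is central.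

Only now the energies, with their convention: unless something else is named, an energy here is an electronic energy at B3LYP-D3/TZVP in the gas phase, and a barrier is counted from the reactant as the data set optimised it on its own. The energies are the RGD1 data set's own, at B3LYP-D3/TZVP; the set assigned the saddle point to this reaction with a trained classifier and reports no path followed from it at a DFT level; bond orders and charges are ours, at B3LYP-D3(BJ)/def2-SVP on the data set's geometries. For the climb the calculation gives a 62.4 kcal/mol barrier in electronic energy at B3LYP-D3/TZVP in the gas phase (above the reactant as the data set optimised it on its own). On the height: the blind forecast of 42.0 kcal/mol for the barrier in electronic energy at B3LYP-D3/TZVP in the gas phase (above the reactant as the data set optimised it on its own) came out 20.4 kcal/mol too low. Comparing the two sides, the calculation gives a reaction energy of 11.2 kcal/mol in electronic energy at B3LYP-D3/TZVP in the gas phase (between the molecules of the two sides, each as the data set optimised it on its own). For the back reaction, formaldehyde inserting into the divinyl hydroxylamine, the calculation gives a reverse barrier of 51.2 kcal/mol in electronic energy at B3LYP-D3/TZVP in the gas phase (above the separate products, each as the data set optimised it on its own).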